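`COC(=O)[C@:4]12[C@H](SC)C[C@H:9]([CH:3]=[N:7]1)[N:1]=[N:6]2>>COC(=O)[C:4]1=[N:7][CH:3]=[CH:9]C[C@H]1SC.[N:1]#[N:6]`

`CS[C@H]1C[C@H:9]2[CH:3]=[N:7][C@:4]1(C)[N:6]=[N:1]2>>CS[C@H]1C[CH:9]=[CH:3][N:7]=[C:4]1C.[N:1]#[N:6]`

The two reactions shown share their class: either one, taken from left to right as drawn, is a retro-Diels-Alder loss of dinitrogen from the bridged adduct of an azine and an alkene or allene.

Same in both members: one bridged molecule on the left-hand side, with C4 and C9 as the bridgeheads. Three bridges of two atoms each join them: N6 and N1; N7 and C3; and a methylene carbon beside C9 with a carbon bearing the methylthio group beside C4. On the right-hand side stand two molecules, dinitrogen and a six-membered ring with one nitrogen in it. The bonds, for both members at once: C4-N6 and N1-C9 are gone, so N1 and N6 form a separate molecule on the right. The bond between N1 and N6, double on the left, is triple on the right. C4-N7 rises to a double bond, C9-C3 rises to a double bond, and C3-N7 drops to a single bond. The ring on the right holds C4, N7, C3 and C9 in that order, then the methylene carbon and the carbon with the methylthio group, which closes onto C4. The one change between members is the group on C4: a methoxycarbonyl group in the methoxycarbonyl member, a methyl group in the methyl member. On each side of each reaction that group is bonded directly to C4, an atom whose bonds change.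

The level B3LYP-D3(BJ)/def2-SVP and the gas phase are common to the four reaction energies; reaction energies are ranked with their signs, the more negative being the lower, and not ranked at 1.0 kcal/mol or less apart; neither kind of energy has structures of its own: structures and harmonic frequencies are those of B3LYP-D3(BJ)/def2-SVP; both reaction energies are defined alike: the difference between the separate, relaxed molecules of the two sides, with the left-hand side subtracted; free energy is meant at 298.15 K, with each molecule as an ideal gas at 1 atm; two product molecules have more free motion than the one reactant had, and only the free energy counts that gain of entropy.

For the reaction energy in electronic energy the calculation returns -36.1 kcal/mol for the methoxycarbonyl member and -33.7 kcal/mol for the methyl member; the methoxycarbonyl member's reaction energy is the lower of the two, by 2.4 kcal/mol.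

In free energy, -50.9 kcal/mol is computed as the reaction energy of the methoxycarbonyl member, -49.0 kcal/mol as that of the methyl member, so that the methoxycarbonyl member lies 1.9 kcal/mol lower.

The methyl member's reaction energy less the methoxycarbonyl member's equals the energy of an exchange on paper, in which the methyl member's reaction runs forwards and the methoxycarbonyl member's backwards.

Between electronic energy and free energy the shifts in reaction energy are -14.8 kcal/mol for the methoxycarbonyl member, -15.3 kcal/mol for the methyl member; that takes the difference from +2.4 kcal/mol to +1.9 kcal/mol: a change of 0.5 kcal/mol.

From 385 reactions of this class 416 pairs were formed and counted: a reaction energy shifts by 15.3 kcal/mol in the median, a difference by 0.2 kcal/mol (sizes only); eight in ten differences change by 0.4 kcal/mol at most; a lower member can be named in electronic energy in 191 pairs: in free energy the same member is lower in 174, the other in none, and the call is too close in 17; this pair was itself counted for the class.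

For one more pair from the class, the difference in free energy can be put equal to the one in electronic energy, a rule that is off by 0.4 kcal/mol or less eight times out of ten; the ranking is kept in 174 of 191 ranked pairs; for a single reaction energy the median shift is 15.3 kcal/mol: at least twice a difference's 0.2 kcal/mol; agreement between the two settings is counted; the accuracy of the harmonic treatment is a separate matter.

This pair's own difference changes by 0.5 kcal/mol between the two settings, outside the rule's 0.4 kcal/mol; and the methoxycarbonyl member keeps the lower reaction energy from electronic energy to free energy.

How often such an estimate holds was counted on some computed cases of the class; for further cases it may hold less often.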